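In `CC(C)(c1cccc(Cl)c1)[S@@H+:9][SiH2-:6]>>CC(C)(c1cccc(Cl)c1)[S:9][SiH3:6]`, the bond Si6-H9 has to be made and the bond S9-H9 has to be broken. As drawn, from left to right, this step is a shift of a hydrogen from sulfur to silicon in the Lewis adduct of a silylene with a single thiol molecule, the second half of the insertion into the S-H bond, computed in the gas phase. The reactant carries two formal charges on neighbouring atoms. S9 bears the positive charge and has three bonds: one to H9, one to Si6 and one to a tertiary carbon. That carbon bears two methyl groups and a benzene ring, and the ring has a chlorine atom meta to the point of attachment. Si6 bears the negative charge and has two hydrogens besides its bond to S9. H9 is the sole hydrogen on S9. In the product the new bond is Si6-H9: Si6 now bears three hydrogens and S9, S9 now has two bonds, to Si6 and to the tertiary carbon, and both formal charges are gone. The geometries come from B3LYP-D3(BJ)/def2-SVP; the barriers, electronic energies in the gas phase, count from the reactant at its lowest located minimum. The barrier of this step: 18.5 kcal/mol at B3LYP/def2-SVP; 17.5 kcal/mol at B3LYP-D3(BJ)/def2-SVP; the move, -1.0 kcal/mol. In its class 141 steps are computed alike, median move +0.7 kcal/mol; between -0.7 kcal/mol and +2.0 kcal/mol fall eight of ten moves: this step lies under the lower end of that span. The median move of the class, +0.7 kcal/mol, falls short of the allowance in size, so the allowance weighs more; take what B3LYP/def2-SVP gives for the barrier of a next step computed alike, add the class's median, and the result estimates the B3LYP-D3(BJ)/def2-SVP barrier within an allowance of 1.4 kcal/mol: eight of ten or more of the counted steps lay inside. By themselves this step's two barriers differ by 1.0 kcal/mol; with the median added the sum reads 19.2 kcal/mol and misses by 1.7 kcal/mol: outside the allowance; for this one step adding the median widens the miss. This step is itself among the 141 steps counted.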